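How high is the barrier when these two ketenes join, and how much does that number depend on the level of theory?

Start with the drawings. In `O=[C:3]=[CH:8]F`, C3 is the ketene carbon that carries the oxygen, and its neighbour C8 carries a fluorine and a hydrogen. In `CC(=[C:2]=[O:5])C(C)C`, C2 is the ketene carbon, double-bonded to O5, and its other neighbour carries a methyl group and an isopropyl group. The product `C/C(=[C:2]1/[O:5][C:3](=O)[C@H:8]1F)C(C)C` has a four-membered ring. Two bonds form, C8-C2 and C3-O5, while C8-C3 and C2-O5 each drop to a single bond. C3 keeps its own carbonyl oxygen, and C8 keeps its fluorine and hydrogen.

As drawn, from left to right, this step is a [2+2] cycloaddition of two ketenes to a 4-alkylidene beta-lactone (the diketene type).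

The saddle point of this step and the minima on both sides were optimised at B3LYP-D3(BJ)/def2-SVP. Every other level here is a single point on those geometries. That leaves three questions. How high is the barrier at the geometry's own level? What do the two single points give? And how far does each of them stand from the first number?

One convention comes before any energy: the level is B3LYP-D3(BJ)/def2-SVP in the gas phase and the energies are given in electronic energy, unless something else is named; a barrier is counted from the separated molecules. For the geometry's own level, the calculation arrives at a 12.3 kcal/mol barrier in electronic energy above the separated molecules at B3LYP-D3(BJ)/def2-SVP in the gas phase. The first single point yields a 15.4 kcal/mol barrier in electronic energy above the separated molecules at ωB97X-D/def2-SVP//B3LYP-D3(BJ)/def2-SVP in the gas phase. The second single point yields a 16.8 kcal/mol barrier in electronic energy above the separated molecules at ωB97X-D/def2-TZVP//B3LYP-D3(BJ)/def2-SVP in the gas phase.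

Now the two ends of the step: what separates reactants and product? The geometry's own level has a reaction energy in electronic energy between the separate, relaxed molecules of the two sides at B3LYP-D3(BJ)/def2-SVP in the gas phase that comes to -42.6 kcal/mol. The first single point has a reaction energy in electronic energy between the separate, relaxed molecules of the two sides at ωB97X-D/def2-SVP//B3LYP-D3(BJ)/def2-SVP in the gas phase that comes to -48.0 kcal/mol. The second single point has a reaction energy in electronic energy between the separate, relaxed molecules of the two sides at ωB97X-D/def2-TZVP//B3LYP-D3(BJ)/def2-SVP in the gas phase that comes to -42.3 kcal/mol.

Back to the barrier, then, and the size of each shift, in the same order. Take the first single point: set against B3LYP-D3(BJ)/def2-SVP, ωB97X-D/def2-SVP//B3LYP-D3(BJ)/def2-SVP raises the barrier, counted from the separated molecules, by 3.1 kcal/mol, both in electronic energy in the gas phase. Now the second: set against B3LYP-D3(BJ)/def2-SVP, ωB97X-D/def2-TZVP//B3LYP-D3(BJ)/def2-SVP raises the barrier, counted from the separated molecules, by 4.5 kcal/mol, both in electronic energy in the gas phase.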